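The question: which bonds change in the step `Fc1c(F)c(F)c([C:4]([CH:6]=[C:2]=[O:8])=[O:3])c(F)c1F.C[C:7]#[C:9]C>>C[c:7]1[o:3][c:4](-c2c(F)c(F)c(F)c(F)c2F)[cH:6][c:2](=[O:8])[c:9]1C`, where O3-C7 and C2-C9 have to be made and no bond has to break, and what barrier does the step carry?

As drawn, from left to right, this step is a [4+2] cycloaddition of an alpha-oxoketene with an alkyne to a 4H-pyran-4-one.

The ketene reactant has C2 as its central carbon, doubly bonded to both O8 and C6. C6 carries one hydrogen and a single bond to C4. C4 is a carbonyl carbon, doubly bonded to O3, and its remaining substituent is a pentafluorophenyl ring, in which the five carbons other than the point of attachment each bear fluorine. O3, C4, C6 and C2 thus form a chain of double, single and double bonds, with O3 and C2 at its two ends. The other reactant is a symmetrical alkyne: C7 and C9 are joined by a triple bond, and each bears one methyl group.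

O3-C7 forms and joins the carbonyl oxygen to one alkyne carbon. C2-C9 forms and joins the central ketene carbon to the other alkyne carbon. Within the chain, O3-C4 drops to a single bond, C4-C6 rises to a double bond, and C6-C2 drops to a single bond. C7-C9, a triple bond in the alkyne, stands as a double bond in the product.

What is new in the product is a six-membered ring in which O3 links C4 and C7. C2 now bears O8 as a ring carbonyl group and is bonded to C9.

The geometries come from B3LYP-D3(BJ)/def2-SVP; the barriers, electronic energies in the gas phase, count from the separated molecules. The barrier of this step: 18.6 kcal/mol at B3LYP/def2-SVP; 11.8 kcal/mol at B3LYP-D3(BJ)/def2-SVP; the move, -6.8 kcal/mol. In its class, 127 steps computed alike, the same change comes to -6.0 kcal/mol in the median and to between -6.9 kcal/mol and -5.2 kcal/mol in eight of ten: this step lies inside that span. A next step of this class computed alike: its barrier at B3LYP/def2-SVP plus the class's median, give or take 0.9 kcal/mol, is what to expect at B3LYP-D3(BJ)/def2-SVP: it held in eight of ten or more of these steps. On this step itself 18.6 kcal/mol with the median added gives 12.6 kcal/mol, 0.8 kcal/mol from the 11.8 kcal/mol at B3LYP-D3(BJ)/def2-SVP: within that allowance; with nothing added the two barriers lie 6.8 kcal/mol apart; this step is one of the 127 steps counted. This step's barrier is better taken from ωB97M-V/def2-TZVP, which on the same geometries gives 18.9 kcal/mol.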